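Two bonds are at stake in `COc1ccccc1CC[S@H+:4][SiH2-:7]>>COc1ccccc1CC[S:4][SiH3:7]`: S4-H4 has to break and Si7-H4 has to form. As drawn, from left to right, this step is a shift of a hydrogen from sulfur to silicon in the Lewis adduct of a silylene with a single thiol molecule, the second half of the insertion into the S-H bond, computed in the gas phase.

The drawing settles the surroundings. In the reactant, S4 carries H4, Si7 and a two-carbon chain that ends at a benzene ring, with a methoxy group on the neighbouring ring carbon. Si7 carries two hydrogens in the reactant; in the product it carries three, H4 among them. S4 and Si7 are directly bonded, and that bond is drawn single on both sides of the arrow. The reactant is drawn with a positive sulfur next to a negative silicon, and the product with neither charge.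

How far has each of the two bonds come at the transition state? Where between reactant and product does that point lie? What becomes of the link between S4 and Si7, and of the drawn charges?

In this discussion, bond orders are Wiberg bond orders in the IAO basis and charges are IAO charges. The optimised transition state has Si7-H4 at 1.64 Å and S4-H4 at 1.65 Å at the transition state. For scale, the two ends of the path hold S4-H4 measuring 1.36 Å at the reactant end of the path and Si7-H4 measuring 1.49 Å at the product end of the path. Turning from lengths to bond orders, Si7-H4 has covered 61% of the way to its product bond order at the transition state, and S4-H4 has covered 60% of the way to its product bond order. Si7-H4 and S4-H4 are about equally far along at the transition state. For the path as a whole, the transition state is late, and along the path the bonds change in one stage.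

The link between the two heavy atoms is a separate matter, and the computed structure carries Si7-S4 with a bond order of 0.80 at the transition state. What of the drawn charges? The calculation assigns Si7 with a charge of -0.07 e at the reactant end of the path and S4 with a charge of 0.21 e. The same two atoms then hold Si7 with a charge of 0.18 e at the transition state and S4 with a charge of -0.04 e.

The energies remain. The level is B3LYP-D3(BJ)/def2-SVP in the gas phase, the energies are given in enthalpy and a barrier is counted from the reactant at its lowest located minimum, unless something else is named. How high is the climb from the reactant to the transition state? The calculation gives a barrier of 16.7 kcal/mol at B3LYP-D3(BJ)/def2-SVP in the gas phase, in enthalpy, above the reactant at its lowest located minimum. And where does the step end? It closes with a reaction energy of -39.8 kcal/mol at B3LYP-D3(BJ)/def2-SVP in the gas phase, in enthalpy, between the reactant and the product, each at its lowest located minimum.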